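What happens along the path of the reaction `C[C:6](C)=[O+:9][O-:4].N#CC1([OH:8])CCCC1>>C[C:6](C)([O:9][OH:4])[O:8]C1(C#N)CCCC1`, from the reactant end to the product end?

At the reactant end of the path stand two partners, as drawn. The first, `C[C:6](C)=[O+:9][O-:4]`, has C6 bearing two methyl groups and joined by a double bond to O9. O9 carries a formal positive charge, and O4, bonded to O9, carries a formal negative charge. The second partner, `N#CC1([OH:8])CCCC1`, has a five-membered carbon ring. One carbon of that ring bears a cyano group and a hydroxyl group, whose oxygen is O8 and whose hydrogen is H8.

Comparing the two sides of the drawing gives the bonds that must change. C6-O8 forms, O4-H8 forms and O8-H8 breaks. C6-O9 drops to a single bond. The two partners end up as one molecule, `C[C:6](C)([O:9][OH:4])[O:8]C1(C#N)CCCC1`, in which C6 holds its two methyl groups, O8 and O9, and in which O9 is bonded to O4, now holding the former H8. The cyano group and the ring stand unchanged on both sides. The step drawn here, read from left to right, is an addition of the O-H bond of a single water or alcohol molecule across a carbonyl oxide, computed in the gas phase.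

Energies and bond orders enter from here on. Energies are given in electronic energy at B3LYP-D3(BJ)/def2-SVP in the gas phase and a barrier is counted from the complex of the two partners, unless something else is named. By bond order is meant the Wiberg bond order in the IAO basis, by charge the IAO charge.

The atoms to watch are H8, which has to pass from O8 to O4, and C6, which has to take up O8. Look at these four atoms: the point at 2% of the stretch of the path in which the bonds change has an electronic energy at B3LYP-D3(BJ)/def2-SVP in the gas phase of 11.1 kcal/mol above the complex of the two partners, with 2.35 Å for C6-O8 (bond order 0.09), 1.58 Å for O4-H8 (0.19), 1.02 Å for O8-H8 (0.69).

Where does the transition state lie? 25% of the stretch of the path in which the bonds change lies before the transition state. The climb to the transition state comes out as a 14.8 kcal/mol barrier above the complex of the two partners, in electronic energy at B3LYP-D3(BJ)/def2-SVP in the gas phase. Beside it stands a 15.0 kcal/mol barrier above the complex of the two partners, in electronic energy at ωB97M-V/def2-TZVP//B3LYP-D3(BJ)/def2-SVP in the gas phase.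

How far have the three drawn bonds changed at the transition state? At the transition state the three forming and breaking bonds stand, on average, at 34% of their change in bond order; under 40% counts as early and over 60% as late, so it is early; the per cent of the stretch measures something else, the place on the way.

Do O4-H8 and O8-H8 change one after the other? Along the path O4-H8 and O8-H8 change together. O4-H8 has made half of its change by 28% of the stretch of the path in which the bonds change, and O8-H8 has made half of its change by 28% of that stretch. O4-H8 and O8-H8 are about equally far along at the transition state. And C6-O8? C6-O8 has made half of its change by 42% of the stretch of the path in which the bonds change. The path has a single stage.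

Now look at C6-O8, O4-H8 and O8-H8 once more: the point at 49% of the stretch of the path in which the bonds change has an electronic energy at B3LYP-D3(BJ)/def2-SVP in the gas phase of 8.0 kcal/mol above the complex of the two partners, with 1.94 Å for C6-O8 (bond order 0.52), 1.02 Å for O4-H8 (0.69), 1.56 Å for O8-H8 (0.19). The point at 49% of that stretch is not the path's end: its energy stands 24.4 kcal/mol above the minimum at the product end of the path. The step has a reaction energy that comes to -16.4 kcal/mol between the minima at the two ends of the path, in electronic energy at B3LYP-D3(BJ)/def2-SVP in the gas phase.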